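The bonds to be made and broken are read from the labels of the reaction as drawn: `CC(C)C=[C:3]=[O:4].O=[C:7]=[CH:5]C(F)(F)F>>CC(C)/C=[C:3]1/[O:4][C:7](=O)[C@@H:5]1C(F)(F)F`. As drawn, from left to right, this step is a [2+2] cycloaddition of two ketenes to a 4-alkylidene beta-lactone (the diketene type). Two bonds form, C5-C3 and C7-O4. No bond between labelled atoms breaks outright; two of them change in order. C3-O4 drops to a single bond, and C5-C7 drops to a single bond.

The isopropyl ketene `CC(C)C=[C:3]=[O:4]` has C3 as its central carbon, doubly bonded to O4 on one side and on the other to a terminal carbon that stands outside the labels. That terminal carbon bears the isopropyl group and one hydrogen. The trifluoromethyl ketene `O=[C:7]=[CH:5]C(F)(F)F` has C7 as its central carbon, doubly bonded to C5 and to an unlabelled oxygen. C5 is its terminal carbon, and it bears one hydrogen and the trifluoromethyl group.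

The new bond C5-C3 joins the terminal carbon of the trifluoromethyl ketene to the central carbon of the isopropyl ketene. The new bond C7-O4 joins the central carbon of the trifluoromethyl ketene to the oxygen of the isopropyl ketene. Each molecule thus gives a pair of neighbouring atoms to the ring.

The product `CC(C)/C=[C:3]1/[O:4][C:7](=O)[C@@H:5]1C(F)(F)F` holds a four-membered ring of C3, O4, C7 and C5, with no formal charge on any atom. In it C3 bears an exocyclic double bond to the carbon with the isopropyl group, C7 bears the carbonyl oxygen, and C5, with its hydrogen and trifluoromethyl group, is a stereocentre.

Barriers from the separated molecules, in electronic energy, in the gas phase, on geometries optimised at B3LYP-D3(BJ)/def2-SVP. +4.8 kcal/mol: by so much this step's barrier moves from B3LYP-D3(BJ)/def2-SVP, 26.0 kcal/mol, to B3LYP-D3(BJ)/def2-TZVP, 30.8 kcal/mol. In its class, 266 steps computed alike, the same change comes to +2.5 kcal/mol in the median and to between +1.2 kcal/mol and +3.4 kcal/mol in eight of ten: this step lies over the upper end of that span. For a next step of this class computed alike: add the class's median to the barrier at B3LYP-D3(BJ)/def2-SVP and allow for 1.3 kcal/mol: so near the sum came to the barrier at B3LYP-D3(BJ)/def2-TZVP in eight of ten or more of these steps. For this step the sum did not come within the allowance: 28.5 kcal/mol, 2.3 kcal/mol from its barrier at B3LYP-D3(BJ)/def2-TZVP.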